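Question: for the fragmentation `C[CH2:9][O:1][CH2:4][CH:2]=[O:6]>>C[CH:9]=[O:1].[OH:6][CH:2]=[CH2:4]`, how close does a forecast made from the structures alone come to the calculated barrier and to the geometry of the transition state?

The forecaster could see the drawn structures, the list of bonds that change, the method and the medium. It could see no energy, no length and no bond order from the calculation. The reactant `C[CH2:9][O:1][CH2:4][CH:2]=[O:6]` is an open chain. C9 carries a methyl group, the hydrogen H9 and the ether oxygen O1. O1 is joined to the methylene carbon C4, C4 to the aldehyde carbon C2, and C2 is doubly bonded to O6. In the step the O6-H9 bond forms, the C9-H9 bond breaks and the O1-C4 bond breaks. C9-O1 rises to a double bond, C4-C2 rises to a double bond, and C2-O6 drops to a single bond. The products are `C[CH:9]=[O:1]` from the ethyl side and `[CH2:4]=[CH:2][OH:6]` from the aldehyde side. The reacting atoms H9, C9, O1, C4, C2 and O6 can close a ring of six atoms.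

The forecaster pictured a single cyclic shift of hydrogen and bonds around that ring. It reasoned that the methyl group and the ether oxygen should help the new carbonyl group at C9. It thought that H9 should be easy to hand over, and that a carbonyl oxygen should take up a hydrogen readily in such a ring. The forecaster argued that an ether bond and a carbonyl double bond would be traded for an enol, so the barrier was expected to be that of a demanding thermal fragmentation. The forecaster reasoned that the cyclic coupling would keep every change partial. On the geometry it expected O1-C4 to be clearly stretched, and it expected H9 to lie roughly midway between C9 and O6. The transition state as a whole was expected to be central.

Now the calculation, beginning with the geometry. In the reactant minimum the chain shows C9-H9 measuring 1.11 Å at the reactant end of the path and O1-C4 measuring 1.40 Å. At the saddle point the hydrogen in flight is found with O6-H9 measuring 1.22 Å at the transition state. The forecast of 1.25 Å for O6-H9 came out 0.03 Å too long, which counts as a hit. On the side that H9 leaves, the optimised structure has C9-H9 measuring 1.36 Å. The ether bond that opens appears with O1-C4 measuring 1.91 Å. For this second length, the forecast of 2.00 Å for O1-C4 came out 0.09 Å too long, which counts as a hit.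

The height of the saddle point comes next, and a convention is needed for it: energies are given in electronic energy at B3LYP-D3(BJ)/def2-SVP in the gas phase, unless something else is named, and a barrier is counted from the minimum at the reactant end of the path. The climb from the open chain to the ring of six reacting atoms is a barrier in electronic energy above the minimum at the reactant end of the path at B3LYP-D3(BJ)/def2-SVP in the gas phase that comes to 53.0 kcal/mol. On that number, the blind forecast of 48.0 kcal/mol for the barrier in electronic energy above the minimum at the reactant end of the path at B3LYP-D3(BJ)/def2-SVP in the gas phase came out 5.0 kcal/mol too low. The two ends of the path are separated by a reaction energy of 1.3 kcal/mol in electronic energy between the minima at the two ends of the path at B3LYP-D3(BJ)/def2-SVP in the gas phase.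

What remains is how far the bonds have come at the saddle point. In what comes next, by bond order is meant the Wiberg bond order in the IAO basis, by charge the IAO charge. For the hydrogen transfer, O6-H9 has covered 59% of the way to its product bond order at the transition state, and C9-H9 has covered 56% of the way to its product bond order. For the ether bond, O1-C4 has covered 53% of the way to its product bond order. The three bonds of the ring that only change their order show a C9-O1 bond order of 1.35, a C4-C2 bond order of 1.38 and a C2-O6 bond order of 1.37. Over the whole ring, the three forming and breaking bonds have made 56% of their change in bond order on average, with a synchronicity of 0.98 at the transition state. As to where the transition state lies along the path, the blind forecast that the transition state would be central holds: this is a central transition state. On the same geometries the more reliable ωB97M-V/def2-TZVP gives this step a barrier of 60.7 kcal/mol.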